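`C[C:6](O)=[O:8].C=[CH:5][O:4]N`

Read the drawing group by group: C6 is the carbonyl carbon of acetic acid, with a methyl group and a hydroxyl group beside its double bond to O8, and in the partner, a hydroxylamine with a vinyl group on its oxygen, C5 is the inner carbon of that vinyl group, tied through O4 to an amino group: `C[C:6](O)=[O:8].C=[CH:5][O:4]N>>C=[CH:5][O:8][C:6](C)(O)[O:4]N`. The bonds that change in this step: two carbon-oxygen bonds form, a carbon-oxygen bond breaks and a carbon-oxygen double bond becomes a single bond; the members of its class, steps that start from two molecules, drawn from a public data set and recomputed here, share this pattern. Membership goes by the changing bonds and by which of them share an atom, not by what else the molecules bear; the largest member has 10 non-hydrogen atoms. In the partner O4 has two neighbours, C5 and the amino nitrogen. O8 has one neighbour, C6, and it is the carbonyl oxygen of the acid; the hydroxyl oxygen on C6 is a separate atom and carries no label. Four atoms take part: C6, O8, C5 and O4. The new bond C6-O4 forms between the carbonyl carbon and the oxygen that bears the amino group. The new bond O8-C5 forms between the carbonyl oxygen and the vinyl carbon. C5-O4 breaks, and C6-O8 drops to a single bond. At the saddle point the reacting atoms form a ring of four atoms. In the product the vinyl group stands on O8, and C6 has four single bonds: to its methyl group, its hydroxyl group, O8 and O4, which keeps the amino group. Gas phase, electronic energies, barriers from the separated molecules; the geometries come from B3LYP-D3(BJ)/def2-SVP. Between B3LYP/def2-SVP and B3LYP-D3(BJ)/def2-SVP this step's barrier moves by -5.0 kcal/mol: from 65.4 kcal/mol to 60.4 kcal/mol. The class's own record, 102 steps computed alike: a median move of -4.5 kcal/mol, eight of ten from -6.0 kcal/mol to -3.7 kcal/mol: this step lies inside that span. For a next step of this class computed alike, add the class's median to its barrier at B3LYP/def2-SVP and allow 1.5 kcal/mol either way for the barrier at B3LYP-D3(BJ)/def2-SVP: it held in eight of ten or more of these steps. Taken as it is, this step's barrier at B3LYP/def2-SVP misses the one at B3LYP-D3(BJ)/def2-SVP by 5.0 kcal/mol; the sum with the median, 60.9 kcal/mol, is 0.5 kcal/mol off, within the allowance. The 102 steps counted include this step.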